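Put yourself in the forecaster's seat, with nothing but two drawn molecules in front of you. The forecaster thought at once of a cycloaddition in which both new carbon-carbon bonds would be made in a single event. Before we follow that reasoning, let us fix the names: partner A is `Br[c:7]1[cH:2][cH:4]o[cH:1]1`, which bears C1, C2, C4 and C7, and partner B is `[CH2:8]=[CH:3]C(=O)OC`, which bears C3 and C8.

What can you read from the drawings alone? The five-membered ring holds one oxygen, and C1 and C4 are the two carbons next to it. The bromine stands on C7, which is joined to C1. In the other molecule C3 bears the ester group and C8 is the methylene end. C4-C3 forms and C1-C8 forms, and the reacting atoms close a ring of six at the exo saddle point, where the ester carbonyl group is s-cis to the C3-C8 double bond.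

Now the reasoning. The forecaster argued that the ring partner would be a reluctant one, so the barrier should stand above that of a simple open-chain case. It reasoned that counting from separated molecules should add a further cost on top of the electronic climb. On the lengths, the forecaster reasoned that the unsubstituted end of the alkene would bond more tightly than the end that carries the ester group. It expected C1-C8 to be the shorter contact and C4-C3 the longer one. The bromine was thought to change little, since the forecaster pictured it on a carbon that makes no new bond. As for the look of the saddle point, the forecaster judged that the reluctance of the ring would push it toward the product side, while both new bonds should still be some way from their final lengths. It concluded that the transition state would be central.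

Where do the new bonds stand in the optimised structure? Take the bond to the ester-bearing carbon: the saddle point has C4-C3 at 2.36 Å at the transition state. On that distance, the forecast of 2.35 Å for C4-C3 came out 0.01 Å too short, which counts as a hit. The other contact appears as C1-C8 at 1.95 Å. The forecast of 2.15 Å for C1-C8 came out 0.20 Å too long.

How far along is the bonding? You need a convention here: charges are IAO charges and bond orders are Wiberg bond orders in the IAO basis, at B3LYP-D3(BJ)/def2-SVP. By that measure, C4-C3 has made 32% of its change in bond order at the transition state, and C1-C8 has made 55% of its change in bond order. Across the pair, the two forming bonds have made 44% of their change in bond order on average. As to where the saddle point lies, the blind forecast that the transition state would be central holds: the saddle point is central.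

And how high is the climb? The bookkeeping comes before any energy: barriers are counted from the separated molecules; unless something else is named they are given in free energy (harmonic, 1 M), in the gas phase, at M06-2X/def2-TZVP//B3LYP-D3(BJ)/def2-SVP. You can look at the cost of bending each molecule into shape: the electronic distortion energy of partner B at B3LYP-D3(BJ)/def2-SVP in the gas phase, 11.8 kcal/mol, is smaller than that of partner A, 20.3 kcal/mol. Against that cost stands an electronic interaction energy of -18.7 kcal/mol between the two distorted partners at the transition state at B3LYP-D3(BJ)/def2-SVP in the gas phase. The calculation then arrives at a barrier of 29.7 kcal/mol in free energy (harmonic, 1 M) above the separated molecules at M06-2X/def2-TZVP//B3LYP-D3(BJ)/def2-SVP in the gas phase. For the height itself, the blind forecast of 27.0 kcal/mol for the barrier in free energy (harmonic, 1 M) above the separated molecules at M06-2X/def2-TZVP//B3LYP-D3(BJ)/def2-SVP in the gas phase came out 2.7 kcal/mol too low.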